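In `CC(C)(C)O[C@H:6]([CH:8]=[CH2:2])[O:9][C:7]#[N:4]>>CC(C)(C)O/[CH:6]=[CH:8]/[CH2:2][N:4]=[C:7]=[O:9]`, the bond N4-C2 forms. The bond O9-C6 breaks in the same step. The step drawn here, read from left to right, is a [3,3]-sigmatropic rearrangement of an allylic cyanate or thiocyanate to an isocyanate or isothiocyanate. The reactant is an open-chain allylic cyanate built around C6, a stereocentre with four different substituents: a hydrogen atom, a tert-butoxy group bound through its ether oxygen, the vinyl group made up of C8 and C2, and O9 of the cyanate group. O9 is singly bonded to both C6 and C7, and C7 carries N4 through a triple bond. C8 bears one hydrogen atom and a double bond to C2, a terminal methylene carbon. Read along the skeleton, C2, C8, C6, O9, C7 and N4 make a chain of six atoms with C2 and N4 at its two ends, so the new bond joins the ends of that chain while O9-C6, at its centre, breaks. At the saddle point the reacting atoms form a ring of six atoms. Four further bonds change order as drawn. C8-C2 drops to a single bond, C6-C8 rises to a double bond, C7-O9 rises to a double bond, and N4-C7 passes from a triple to a double bond. The product is an open-chain isocyanate and also an enol ether: N4 now bears the methylene carbon C2, O9 is a terminal oxygen on C7, and C6 has lost its stereocentre, keeping its hydrogen atom and the tert-butoxy group, which stands trans to C2 across the new alkene. Geometries from B3LYP-D3(BJ)/def2-SVP; on them electronic energies in the gas phase, barriers from the reactant at its lowest located minimum. -1.6 kcal/mol: by so much this step's barrier moves from B3LYP-D3(BJ)/def2-SVP, 5.3 kcal/mol, to B3LYP-D3(BJ)/def2-TZVP, 3.7 kcal/mol. The class's own record, 165 steps computed alike: a median move of -2.1 kcal/mol, eight of ten from -2.6 kcal/mol to -0.8 kcal/mol: this step lies inside that span. What to allow for on a next step of this class computed alike: 1.3 kcal/mol around the barrier at B3LYP-D3(BJ)/def2-SVP with the class's median added, as in eight of ten or more of these steps. Tried on this step: 3.2 kcal/mol expected, 3.7 kcal/mol found at B3LYP-D3(BJ)/def2-TZVP: off by 0.5 kcal/mol, inside the allowance.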